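Which bonds are made and broken in `[CH3:7][OH:6].C/[N:2]=[CH:5]/c1cccc(C#N)c1>>[CH2:7]=[O:6].C[NH:2][CH2:5]c1cccc(C#N)c1`, and what is the barrier of this step? The step drawn here, read from left to right, is an uncatalysed transfer of two hydrogens from an alcohol to an imine.

H7-C5 and H6-N2 have to form, and H7-C7 and O6-H6 have to break. Beside these four, C7-O6 rises to a double bond and C5-N2 drops to a single bond.

The first molecule is methanol, `[CH3:7][OH:6]`. Its carbon C7 bears three hydrogens, H7 among them, and its oxygen O6 bears H6. C7 and O6 are directly bonded, so the two hydrogens that leave stand on neighbouring atoms. The other two hydrogens on C7 stay where they are, and their bonds are unchanged between the two sides of the reaction.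

The second molecule is the imine `C/[N:2]=[CH:5]/c1cccc(C#N)c1`. Its double bond joins C5 and N2, which are likewise neighbours. C5 bears one hydrogen and a benzene ring; N2 bears a methyl group and no hydrogen. The benzene ring has six carbons and two substituents, which stand meta to each other: the cyano group and the imine unit. The cyano group keeps its triple bond, and no bond of the ring changes.

The hydrogens pair off by atom: H7 passes from carbon C7 to carbon C5, and H6 passes from oxygen O6 to nitrogen N2. Every species is neutral as drawn, with no formal charge on any atom.

New on the right-hand side are formaldehyde, `[CH2:7]=[O:6]`, with its carbon-oxygen double bond, and the secondary amine `C[NH:2][CH2:5]c1cccc(C#N)c1`, in which C5 now bears two hydrogens and N2 bears the former H6 beside its methyl group.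

Both barriers count from the separated molecules, at B3LYP-D3(BJ)/def2-SVP, with geometries and harmonic frequencies of that level, as ideal gases at 298.15 K and 1 atm each; in this class two molecules meet at the saddle point. Added here are the changes in zero-point energy and thermal enthalpy and the entropy term, which is minus the temperature times the change in entropy. This reaction's barrier: 21.5 kcal/mol in electronic energy, 31.6 kcal/mol in free energy; the correction is +10.1 kcal/mol. The entropy term alone comes to +12.5 kcal/mol: at the saddle point two molecules move as one unit, and free motion has turned into vibration. 76 reactions counted for the class: a median correction of +10.6 kcal/mol, four in five between +10.0 kcal/mol and +12.3 kcal/mol; here it lies inside that range. Among these reactions a correction of +10.6 kcal/mol brought the electronic barrier to the one in free energy, within a margin of 1.7 kcal/mol, in at least four cases in five. Here: 32.1 kcal/mol by the sum, 31.6 kcal/mol by the calculation: 0.5 kcal/mol apart, inside the margin. With the geometries unchanged, a better level, ωB97M-V/def2-TZVP, gives this step an electronic barrier of 31.8 kcal/mol.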